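Take the reaction `Fc1cc(F)cc([C:1](=[CH2:5])[N-:7][N+:9]#[C:8]c2ccccc2)c1>>Fc1cc(F)cc([C:1]2=[N:7][N:9]=[C:8](c3ccccc3)[CH2:5]2)c1` and start with what sits on and next to the reacting atoms. The step drawn here, read from left to right, is a 1,5-electrocyclisation of an N-vinyl nitrile imine. What does C1 carry? It carries a phenyl ring with a fluorine atom at each of the two meta positions, and we will call that the difluorophenyl group. C1 also has a double bond to the methylene carbon C5, which bears two hydrogens, and a single bond to N7. N7 has a formal negative charge. What stands beyond N7? N9 stands there, with a formal positive charge, and it is joined to N7 on one side and by a triple bond to C8 on the other. C8 bears an unsubstituted phenyl ring. Read along the atoms and you have an open chain of five: C5, C1, N7, N9, C8.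

Which bonds change? The two ends of that chain meet, and C8-C5 is the new bond. C1-C5 drops to a single bond. N7-C1 rises to a double bond. C8-N9 is drawn as a triple bond on the left and as a double bond on the right. Does any bond break outright? None does, as drawn. What do you get? You get `Fc1cc(F)cc([C:1]2=[N:7][N:9]=[C:8](c3ccccc3)[CH2:5]2)c1`, a neutral five-membered ring made of C1, N7, N9, C8 and C5. C5 is now a ring methylene carbon bonded to C1 and C8, C1 bears the difluorophenyl group and a double bond to N7, and C8 bears the phenyl ring and a double bond to N9.

In this class one molecule passes through the saddle point; level, geometries and harmonic frequencies: B3LYP-D3(BJ)/def2-SVP, gas phase; both barriers count from the reactant at its lowest located minimum. Zero-point energy is what a molecule's vibrations keep at absolute zero; a barrier takes in its change from starting point to saddle point. A correction of -0.6 kcal/mol leads from 16.5 kcal/mol in electronic energy to 15.9 kcal/mol with zero-point energy. 99 reactions counted for the class: a median correction of -0.7 kcal/mol, four in five between -0.8 kcal/mol and -0.5 kcal/mol. What to try on a further reaction of the class: take off 0.7 kcal/mol, allow a margin of 0.2 kcal/mol; at least four cases in five stayed inside that. For this reaction the median correction gives 15.8 kcal/mol, the computed barrier 15.9 kcal/mol: a gap of 0.1 kcal/mol, inside the margin.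

How often such an estimate holds was counted on some computed cases of the class; for further cases it may hold less often.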